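Look at the reaction as drawn: `CO/[CH:9]=[CH:2]\[CH:3]=[CH2:1].FC(F)[CH:7]=[O:5]>>CO[C@@H:9]1[CH:2]=[CH:3][CH2:1][O:5][C@@H:7]1C(F)F`. Two bonds have to be made, C9-C7 and C1-O5. And what has to give way? Reading the drawing, C9-C2 drops to a single bond, C3-C1 drops to a single bond, C7-O5 drops to a single bond, and C2-C3 rises to a double bond. C9 carries the methoxy group, and C7 carries the difluoromethyl group. Walk round the product and you pass C9, C2, C3, C1, O5 and C7, a six-membered ring with one oxygen in it. As drawn, from left to right, this step is a hetero-Diels-Alder reaction of a diene with a heterodienophile.

Now the saddle point. There the reacting atoms form a ring of six atoms, and the arrangement is exo. You have it, with the minima on both sides, as optimised at B3LYP-D3(BJ)/def2-SVP. That is the geometry's own level, and every other level you meet in this case is a single point on those geometries. So what is open? How high is the barrier at each level? And how far apart do the numbers lie?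

One convention to start with: unless the sentence names something else, read every energy as electronic energy at B3LYP-D3(BJ)/def2-SVP in the gas phase and every barrier as measured from the separated molecules. The climb to the saddle point comes out as a 20.4 kcal/mol barrier at B3LYP-D3(BJ)/def2-SVP in the gas phase, in electronic energy, above the separated molecules. Take the other basis set for the same functional, on the same geometries, and the calculation gives a 19.3 kcal/mol barrier at B3LYP-D3(BJ)/6-31G(d)//B3LYP-D3(BJ)/def2-SVP in the gas phase, in electronic energy, above the separated molecules. Now the other functional, with its own basis set: here you read a 23.8 kcal/mol barrier at M06-2X/6-311+G(d,p)//B3LYP-D3(BJ)/def2-SVP in the gas phase, in electronic energy, above the separated molecules.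

What about the two ends of the step? Take the levels in the same order. The step comes out with a -28.3 kcal/mol reaction energy at B3LYP-D3(BJ)/def2-SVP in the gas phase, in electronic energy, between the separate, relaxed molecules of the two sides. The next level has a -28.6 kcal/mol reaction energy at B3LYP-D3(BJ)/6-31G(d)//B3LYP-D3(BJ)/def2-SVP in the gas phase, in electronic energy, between the separate, relaxed molecules of the two sides. The third level of the set gives a -31.8 kcal/mol reaction energy at M06-2X/6-311+G(d,p)//B3LYP-D3(BJ)/def2-SVP in the gas phase, in electronic energy, between the separate, relaxed molecules of the two sides.

So how far apart are the barriers? Take the second level of the set: with B3LYP-D3(BJ)/def2-SVP as the reference, B3LYP-D3(BJ)/6-31G(d)//B3LYP-D3(BJ)/def2-SVP gives a barrier, counted from the separated molecules, that is 1.1 kcal/mol lower, in electronic energy in the gas phase. And for the third, with B3LYP-D3(BJ)/def2-SVP as the reference, M06-2X/6-311+G(d,p)//B3LYP-D3(BJ)/def2-SVP gives a barrier, counted from the separated molecules, that is 3.4 kcal/mol higher, in electronic energy in the gas phase.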